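Question: which bonds change in this step, and what is its barrier? In the reaction `CO[C@@:2]12[CH:6]=[CH:4][C@@H:10]([O:3][C:1]1=O)[C:7](C)=[CH:9]2>>CO[c:2]1[cH:6][cH:4][cH:10][c:7](C)[cH:9]1.O=[C:1]=[O:3]`, a methoxy group sits on C2 and a methyl group on C7, the neighbour of C10. As drawn, from left to right, this step is a retro-Diels-Alder loss of carbon dioxide from the bicyclic adduct of a 2-pyrone and an alkyne. The reactant has C2 and C10 as bridgeheads, and C10 bears one hydrogen. Three bridges of two atoms join them: the alkene carbons C6 and C4, the alkene carbons C9 and C7, and the lactone pair C1 and O3, with the carbonyl carbon C1 bonded to C2 and the ring oxygen O3 bonded to C10. Two bonds break, C2-C1 and C10-O3, and no bond forms as drawn. C1, O3 and the carbonyl oxygen make up the carbon dioxide `O=[C:1]=[O:3]`, and O3-C1 rises to a double bond. C2, C6, C4, C10, C7 and C9 make up the benzene ring of `CO[c:2]1[cH:6][cH:4][cH:10][c:7](C)[cH:9]1`, with C2 and C7 meta to each other. C2-C6, C2-C9, C4-C10 and C10-C7 gain double-bond character. C6-C4 and C9-C7, drawn double in the reactant, become bonds of that benzene ring. The level is B3LYP-D3(BJ)/def2-SVP throughout, and the kind of energy is electronic; as its zero a barrier has the reactant at its lowest located minimum; every structure stays as optimised in the gas phase; a solvent model changes the energy alone. From the gas phase to a conductor-like polarizable continuum model of acetonitrile this step's barrier goes from 13.1 kcal/mol to 12.1 kcal/mol; that makes a shift of -1.0 kcal/mol. In the class as counted, 367 steps, the median shift of the barrier is -1.0 kcal/mol; eight of ten lie between -1.8 kcal/mol and -0.2 kcal/mol; this step is one of the counted; it lies within that span. If a further step of this class is in question, take 1.0 kcal/mol off the value in the gas phase, and the result estimates that step's barrier in the conductor-like model of acetonitrile; the margin on that is 0.8 kcal/mol (so far does the span reach from its median); no error of a continuum model is in that margin, only the spread of the shift; with 0.8 kcal/mol of margin on 1.0 kcal/mol, eight cases of ten share the sign of the shift, while its size runs from -1.8 kcal/mol to -0.2 kcal/mol. For the step at hand, 13.1 kcal/mol less 1.0 kcal/mol gives 12.1 kcal/mol, the very value computed in the conductor-like model of acetonitrile, to the tenth; without the 1.0 kcal/mol of the rule the gap is 1.0 kcal/mol.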